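`N[C:7](O[CH:4](N)[CH2:8][NH2:3])=[O:5]`

Start with what you can read off the drawing: C4 carries an amino group and the oxygen of a carbamate, and its neighbour C8 carries the amino nitrogen N3. Here is the step as drawn: `N[C:7](O[CH:4](N)[CH2:8][NH2:3])=[O:5]>>N[C:7]1([OH:5])O[CH:4]1N.[NH:3]=[CH2:8]`. The class of this step gathers steps that start from one molecule, drawn from a public data set and recomputed alike, in each of which, as here, a carbon-carbon bond forms, a hydrogen-oxygen bond forms, a carbon-carbon bond breaks, a hydrogen-nitrogen bond breaks, a carbon-nitrogen single bond becomes a double bond and a carbon-oxygen double bond becomes a single bond. Membership goes by the changing bonds and by which of them share an atom, not by what else the molecule bears; the largest member has 10 non-hydrogen atoms.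

What is the reactant? It is one molecule, a carbamate whose carbon C7 bears an amino group, the double-bonded oxygen O5 and the oxygen bonded to C4. C4 also bears a hydrogen, and C8 is a methylene carbon between C4 and N3. Which hydrogen changes partners? It is H3, on N3: the N3-H3 bond breaks and the new O5-H3 bond forms. C4-C8 breaks, and C4-C7 is a new bond. C8-N3 rises to a double bond, and C7-O5 drops to a single bond. At the saddle point the reacting atoms form a ring of six atoms. What comes out? You get two molecules. One is methanimine, built from C8 and N3. The other holds a new three-membered ring of C4, C7 and the oxygen between them, and C7 now bears a hydroxyl group.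

Both barriers are electronic energies in the gas phase, counted from the minimum at the reactant end of the path, on geometries from B3LYP-D3(BJ)/def2-SVP. From B3LYP-D3(BJ)/def2-SVP to ωB97M-V/def2-TZVP this step's barrier goes from 86.9 kcal/mol to 89.8 kcal/mol: by +2.9 kcal/mol. For that change the class's median is +4.8 kcal/mol over 60 steps computed alike; eight of ten lie between +2.3 kcal/mol and +8.0 kcal/mol; this step lies inside that span. For a next step of this class computed alike: add the class's median to the barrier at B3LYP-D3(BJ)/def2-SVP and allow for 3.2 kcal/mol: in eight of ten or more of these steps the sum lay that near the barrier at ωB97M-V/def2-TZVP. Taken as it is, this step's barrier at B3LYP-D3(BJ)/def2-SVP misses the one at ωB97M-V/def2-TZVP by 2.9 kcal/mol; with the median added the sum reads 91.7 kcal/mol and misses by 1.9 kcal/mol: within the allowance. This step is itself among the 60 steps counted.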